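The question is how far the barrier of the step `N#CC/[CH:5]=[CH:4]/[CH:7]=[CH:1]/COC[CH:6]=[CH2:3]>>N#CC[C@H:5]1[CH2:3][C@H:6]2COC[C@H:1]2[CH:7]=[CH:4]1` differs from level to level when every level uses the geometries of one optimisation.

Two bonds have to be made, C1-C6 and C5-C3, and no two atoms bonded in the reactant part company. What gives way is double-bond character: each of C1-C7, C4-C5 and C6-C3 drops to a single bond, and C7-C4 rises to a double bond. C1 and C6 are already linked through a methylene, an oxygen and a second methylene, so C1-C6 closes a five-membered ring in the product. C5-C3 then closes a six-membered ring, with C5 bearing the cyanomethyl group and C3 starting as a methylene end. As drawn, from left to right, this step is an intramolecular Diels-Alder reaction. The saddle point, of cis shape, and the minima on both sides were optimised at B3LYP-D3(BJ)/def2-SVP in the gas phase; each of the other levels is a single point on those geometries.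

Three things are open. What does each change of level do to the barrier, and in which direction? How high is the barrier at each level? What energy separates reactant and product at each? Before any number, unless the sentence names something else, read every energy as electronic energy at B3LYP-D3(BJ)/def2-SVP in the gas phase and every barrier as measured from the reactant at its lowest located minimum.

With a change of basis set alone, from B3LYP-D3(BJ)/def2-SVP to B3LYP-D3(BJ)/6-31G(d)//B3LYP-D3(BJ)/def2-SVP the barrier, counted from the reactant at its lowest located minimum, moves by 0.3 kcal/mol: the two values count as about the same; both barriers are in electronic energy in the gas phase. Turning to another functional, with another basis set as well, from B3LYP-D3(BJ)/def2-SVP to PBE0-D3(BJ)/def2-TZVP//B3LYP-D3(BJ)/def2-SVP the barrier, counted from the reactant at its lowest located minimum, moves by 0.9 kcal/mol: the two values count as about the same; both barriers are in electronic energy in the gas phase. With a third functional, from B3LYP-D3(BJ)/def2-SVP to M06-2X/def2-TZVP//B3LYP-D3(BJ)/def2-SVP the barrier, counted from the reactant at its lowest located minimum, rises by 4.1 kcal/mol; both barriers are in electronic energy in the gas phase. For a fourth functional, from B3LYP-D3(BJ)/def2-SVP to ωB97M-V/def2-TZVP//B3LYP-D3(BJ)/def2-SVP the barrier, counted from the reactant at its lowest located minimum, rises by 4.4 kcal/mol; both barriers are in electronic energy in the gas phase.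

Now the barriers themselves, starting from the geometry's own level. The calculation gives a barrier that comes to 20.4 kcal/mol above the reactant at its lowest located minimum, in electronic energy at B3LYP-D3(BJ)/def2-SVP in the gas phase. The single point with the changed basis set carries a barrier that comes to 20.1 kcal/mol above the reactant at its lowest located minimum, in electronic energy at B3LYP-D3(BJ)/6-31G(d)//B3LYP-D3(BJ)/def2-SVP in the gas phase. Next in line is a barrier that comes to 19.5 kcal/mol above the reactant at its lowest located minimum, in electronic energy at PBE0-D3(BJ)/def2-TZVP//B3LYP-D3(BJ)/def2-SVP in the gas phase. Then comes a barrier that comes to 24.5 kcal/mol above the reactant at its lowest located minimum, in electronic energy at M06-2X/def2-TZVP//B3LYP-D3(BJ)/def2-SVP in the gas phase. The fourth single point ends at a barrier that comes to 24.8 kcal/mol above the reactant at its lowest located minimum, in electronic energy at ωB97M-V/def2-TZVP//B3LYP-D3(BJ)/def2-SVP in the gas phase.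

The product end of the path remains, with both new rings in place. Starting again from the geometry's own level, the step has a reaction energy that comes to -37.0 kcal/mol between the reactant and the product, each at its lowest located minimum, in electronic energy at B3LYP-D3(BJ)/def2-SVP in the gas phase. Computed with the changed basis set, the step shows a reaction energy that comes to -37.2 kcal/mol between the reactant and the product, each at its lowest located minimum, in electronic energy at B3LYP-D3(BJ)/6-31G(d)//B3LYP-D3(BJ)/def2-SVP in the gas phase. Next stands a reaction energy that comes to -43.4 kcal/mol between the reactant and the product, each at its lowest located minimum, in electronic energy at PBE0-D3(BJ)/def2-TZVP//B3LYP-D3(BJ)/def2-SVP in the gas phase. After it stands a reaction energy that comes to -37.7 kcal/mol between the reactant and the product, each at its lowest located minimum, in electronic energy at M06-2X/def2-TZVP//B3LYP-D3(BJ)/def2-SVP in the gas phase. The fourth single point closes with a reaction energy that comes to -40.9 kcal/mol between the reactant and the product, each at its lowest located minimum, in electronic energy at ωB97M-V/def2-TZVP//B3LYP-D3(BJ)/def2-SVP in the gas phase.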